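In `c1cc([C:10](=[CH2:6])/[CH:5]=[CH:3]\[CH:4]=[CH:7]/[CH3:1])ccn1>>c1cc(/[C:10]([CH3:6])=[CH:5]/[CH:3]=[CH:4]\[CH:7]=[CH2:1])ccn1`, a pyridine ring sits on C10, next to the methylene end C6, while the other end of the chain, C1, is a methyl carbon carrying H1. H1-C1 breaks and H1-C6 forms. C1-C7, C4-C3 and C5-C10 each rise to a double bond, and C7-C4, C3-C5 and C10-C6 each drop to a single bond.

As drawn, from left to right, this step is a [1,7]-sigmatropic hydrogen shift.

What should this shift cost? The forecaster reasoned that electrons delocalized over a closed array of seven carbon centres and the moving hydrogen would keep the barrier down. It also assumed that the carbon framework would keep its conjugation. The pyridine ring on C10 should stabilise the saddle point a little through conjugation. The methyl end should have a slightly weaker breaking bond.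

And where should the step end? The forecaster judged that the count of alkene substituents would be equal on both sides. It also reasoned that both isomers would keep full conjugation with the pyridine ring. Placing the methyl on a more substituted internal alkene carbon should bring a gain. Its nearness to the ring should cost a small price. The step should end slightly downhill.

How high is the barrier in the calculation? Energies are given in electronic energy at ωB97M-V/def2-TZVP//B3LYP-D3(BJ)/def2-SVP in the gas phase, unless something else is named, and a barrier is counted from the reactant at its lowest located minimum. The calculation gives a barrier in electronic energy above the reactant at its lowest located minimum at ωB97M-V/def2-TZVP//B3LYP-D3(BJ)/def2-SVP in the gas phase that comes to 25.9 kcal/mol. The blind forecast of 24.0 kcal/mol for the barrier in electronic energy above the reactant at its lowest located minimum at ωB97M-V/def2-TZVP//B3LYP-D3(BJ)/def2-SVP in the gas phase was 1.9 kcal/mol too low, which counts as a hit.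

What happens from one kind of energy to the next? The first correction gives a barrier in electronic energy with zero-point energy above the reactant at its lowest located minimum at ωB97M-V/def2-TZVP//B3LYP-D3(BJ)/def2-SVP in the gas phase that comes to 23.6 kcal/mol. Next comes a barrier in enthalpy above the reactant at its lowest located minimum at ωB97M-V/def2-TZVP//B3LYP-D3(BJ)/def2-SVP in the gas phase that comes to 22.6 kcal/mol. Beyond that stands a barrier in free energy (harmonic, 1 atm) above the reactant at its lowest located minimum at ωB97M-V/def2-TZVP//B3LYP-D3(BJ)/def2-SVP in the gas phase that comes to 25.5 kcal/mol.

The treatment of low modes after Grimme gives each vibration an entropy between that of a harmonic oscillator and that of a free rotor, closer to the rotor the softer the vibration, while zero-point energy and enthalpy stay harmonic. With this treatment the step shows a barrier in free energy (low modes after Grimme, 1 atm) above the reactant at its lowest located minimum at ωB97M-V/def2-TZVP//B3LYP-D3(BJ)/def2-SVP in the gas phase that comes to 24.9 kcal/mol. The standard state comes last. The harmonic treatment then shows a barrier in free energy (harmonic, 1 M) above the reactant at its lowest located minimum at ωB97M-V/def2-TZVP//B3LYP-D3(BJ)/def2-SVP in the gas phase that comes to 25.5 kcal/mol. The treatment after Grimme then shows a barrier in free energy (low modes after Grimme, 1 M) above the reactant at its lowest located minimum at ωB97M-V/def2-TZVP//B3LYP-D3(BJ)/def2-SVP in the gas phase that comes to 24.9 kcal/mol.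

How does the barrier depend on the level of theory? The barrier in electronic energy above the reactant at its lowest located minimum in the gas phase, always with the saddle point and the minima on both sides as optimised at B3LYP-D3(BJ)/def2-SVP, comes to 19.4 kcal/mol at B3LYP-D3(BJ)/def2-SVP, 21.4 kcal/mol at B3LYP-D3(BJ)/def2-TZVP, 24.1 kcal/mol at M06-2X/def2-TZVP and 25.9 kcal/mol at ωB97M-V/def2-TZVP. In electronic energy in the gas phase, the change from B3LYP-D3(BJ)/def2-SVP to B3LYP-D3(BJ)/def2-TZVP//B3LYP-D3(BJ)/def2-SVP raises the barrier, counted from the reactant at its lowest located minimum, by 2.0 kcal/mol. On the same footing, in electronic energy in the gas phase, the change from B3LYP-D3(BJ)/def2-SVP to M06-2X/def2-TZVP//B3LYP-D3(BJ)/def2-SVP raises the barrier, counted from the reactant at its lowest located minimum, by 4.7 kcal/mol.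

Where does the step lead? The path ends with a reaction energy of -0.7 kcal/mol in electronic energy between the minima at the two ends of the path at ωB97M-V/def2-TZVP//B3LYP-D3(BJ)/def2-SVP in the gas phase. The same path shows a reaction energy of -1.8 kcal/mol in electronic energy between the minima at the two ends of the path at B3LYP-D3(BJ)/def2-SVP in the gas phase. The two sides also show a reaction energy of -2.5 kcal/mol in electronic energy between the separate, relaxed molecules of the two sides at ωB97M-V/def2-TZVP//B3LYP-D3(BJ)/def2-SVP in the gas phase. The blind forecast of -2.0 kcal/mol for the reaction energy in electronic energy between the separate, relaxed molecules of the two sides at ωB97M-V/def2-TZVP//B3LYP-D3(BJ)/def2-SVP in the gas phase was 0.5 kcal/mol too high, which counts as a hit.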